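What is the barrier of the step `O=[C:1]=[CH:5]Cl.CC(C)C=[C:7]=[O:3]>>CC(C)/C=[C:7]1/[C@H:5](Cl)[C:1](=O)[O:3]1`, and how does its number vary with the kind of energy and the starting point of the count?

C5 carries a chlorine and a hydrogen, and C1 next to it bears the carbonyl oxygen of `O=[C:1]=[CH:5]Cl`. C7 is the central carbon of `CC(C)C=[C:7]=[O:3]`; it holds O3, and its other neighbour is a carbon that bears the isopropyl group. The bonds C5-C7 and C1-O3 form, and C5-C1 and C7-O3 each drop to a single bond. The product `CC(C)/C=C1\OC(=O)[C@H]1Cl` holds a four-membered ring.

The step drawn here, read from left to right, is a [2+2] cycloaddition of two ketenes to a 4-alkylidene beta-lactone (the diketene type).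

The forecaster reasoned that the chlorine on C5 would lower the nucleophilicity of that carbon. It thought that the alkyl group near C7 would add hindrance. The forecaster assumed a nearly orthogonal geometry, and it thought that this would keep the barrier from being low. It expected a barrier a little above that of an unsubstituted pair. The forecaster reasoned that the new single bonds would outweigh the cost of the four-membered ring. It expected a step that runs downhill, and it thought that the ring would keep the energy released from being large.

To put numbers on the step, unless something else is named, an energy here is an electronic energy at ωB97M-V/def2-TZVP on geometries from B3LYP-D3(BJ)/def2-SVP in the gas phase, and a barrier is counted from the separated molecules. The calculation finds a barrier of 18.2 kcal/mol in electronic energy above the separated molecules at ωB97M-V/def2-TZVP//B3LYP-D3(BJ)/def2-SVP in the gas phase. On this height, the blind forecast of 27.0 kcal/mol for the barrier in electronic energy above the separated molecules at ωB97M-V/def2-TZVP//B3LYP-D3(BJ)/def2-SVP in the gas phase came out 8.8 kcal/mol too high.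

Zero-point energy comes next, with a barrier of 19.1 kcal/mol in electronic energy with zero-point energy above the separated molecules at ωB97M-V/def2-TZVP//B3LYP-D3(BJ)/def2-SVP in the gas phase. Enthalpy brings a barrier of 18.7 kcal/mol in enthalpy above the separated molecules at ωB97M-V/def2-TZVP//B3LYP-D3(BJ)/def2-SVP in the gas phase. The step to free energy gives a barrier of 31.1 kcal/mol in free energy (harmonic, 1 atm) above the separated molecules at ωB97M-V/def2-TZVP//B3LYP-D3(BJ)/def2-SVP in the gas phase.

Grimme's treatment of low modes gives each vibration an entropy between that of a harmonic oscillator and that of a free rotor, closer to the rotor the softer the vibration, while zero-point energy and enthalpy stay harmonic. Under that treatment the saddle point stands at a barrier of 31.9 kcal/mol in free energy (low modes after Grimme, 1 atm) above the separated molecules at ωB97M-V/def2-TZVP//B3LYP-D3(BJ)/def2-SVP in the gas phase. The standard state comes last: harmonic modes give a barrier of 29.2 kcal/mol in free energy (harmonic, 1 M) above the separated molecules at ωB97M-V/def2-TZVP//B3LYP-D3(BJ)/def2-SVP in the gas phase, and Grimme's low modes give a barrier of 30.0 kcal/mol in free energy (low modes after Grimme, 1 M) above the separated molecules at ωB97M-V/def2-TZVP//B3LYP-D3(BJ)/def2-SVP in the gas phase.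

The partners can also meet first, and from there the climb is a barrier of 21.3 kcal/mol in electronic energy above the complex of the two partners at ωB97M-V/def2-TZVP//B3LYP-D3(BJ)/def2-SVP in the gas phase. Low modes after Grimme give a barrier of 23.4 kcal/mol in free energy (low modes after Grimme, 1 atm) above the complex of the two partners at ωB97M-V/def2-TZVP//B3LYP-D3(BJ)/def2-SVP in the gas phase from that same start.

The step has a reaction energy of -28.6 kcal/mol in electronic energy between the minima at the two ends of the path at B3LYP-D3(BJ)/def2-SVP in the gas phase. The path also carries a reaction energy of -30.9 kcal/mol in electronic energy between the minima at the two ends of the path at ωB97M-V/def2-TZVP//B3LYP-D3(BJ)/def2-SVP in the gas phase. The two sides have a reaction energy of -34.1 kcal/mol in electronic energy between the separate, relaxed molecules of the two sides at ωB97M-V/def2-TZVP//B3LYP-D3(BJ)/def2-SVP in the gas phase. The blind forecast of -24.0 kcal/mol for the reaction energy in electronic energy between the separate, relaxed molecules of the two sides at ωB97M-V/def2-TZVP//B3LYP-D3(BJ)/def2-SVP in the gas phase came out 10.1 kcal/mol too high.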